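What does "the barrier" of the step `CC(C)/[CH:2]=[S+:1]/[O-:6].CCS[CH:3]=[CH2:7]>>CCS[C@H:3]1[C@H:2](C(C)C)[S:1][O:6][CH2:7]1` amount to, and how many numbers can one saddle point carry?

In the left-hand molecule, C2 carries an isopropyl group and one hydrogen and is doubly bonded to S1. S1 bears the formal positive charge and is joined to O6, which bears the formal negative charge. In the alkene, C3 carries the ethylthio group, attached through its sulfur, and C7 is a methylene end. Two bonds must form, C2-C3 and O6-C7. Both C2-S1 and C3-C7 drop to a single bond. The reacting atoms form a ring of five atoms at the transition state, which is exo with the ethylthio group as the reference.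

The step drawn here, read from left to right, is a 1,3-dipolar cycloaddition of a sulfine (a thiocarbonyl oxide) to an alkene. This sulfine has two forms, and this step starts from the one with the larger group on carbon across from the oxygen; its barrier and reaction energy count from that form alone.

Three things are open. How high does this saddle point stand above the separated molecules? How far does that number move when other levels of theory are applied to the same structures? What does a continuum solvent do to it?

To put a figure on the height, energies are given in electronic energy at ωB97M-V/def2-TZVP//B3LYP-D3(BJ)/def2-SVP in the gas phase and a barrier is counted from the separated molecules, unless something else is named. This saddle point carries a barrier that comes to 22.6 kcal/mol in electronic energy above the separated molecules at ωB97M-V/def2-TZVP//B3LYP-D3(BJ)/def2-SVP in the gas phase.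

Now the level of theory, with the structures kept as they are. One set of structures, the saddle point and the minima on both sides as optimised at B3LYP-D3(BJ)/def2-SVP, gives a barrier in electronic energy above the separated molecules in the gas phase of 9.8 kcal/mol at B3LYP-D3(BJ)/def2-SVP, 13.6 kcal/mol at M06-2X/6-31G(d), 19.2 kcal/mol at PBE0-D3(BJ)/def2-TZVP, 18.9 kcal/mol at ωB97X-D/6-311+G(d,p) and 22.6 kcal/mol at ωB97M-V/def2-TZVP. For three of these levels, the shift against the level of the geometry itself is worth stating. For the first of them, with B3LYP-D3(BJ)/def2-SVP as the reference, M06-2X/6-31G(d)//B3LYP-D3(BJ)/def2-SVP gives a barrier, counted from the separated molecules, that is 3.8 kcal/mol higher, in electronic energy in the gas phase. For the second, with B3LYP-D3(BJ)/def2-SVP as the reference, PBE0-D3(BJ)/def2-TZVP//B3LYP-D3(BJ)/def2-SVP gives a barrier, counted from the separated molecules, that is 9.4 kcal/mol higher, in electronic energy in the gas phase. For the third, with B3LYP-D3(BJ)/def2-SVP as the reference, ωB97X-D/6-311+G(d,p)//B3LYP-D3(BJ)/def2-SVP gives a barrier, counted from the separated molecules, that is 9.1 kcal/mol higher, in electronic energy in the gas phase.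

Two continuum models are then applied to each of two solvents. For the first solvent, at B3LYP-D3(BJ)/def2-SVP, in electronic energy, a conductor-like polarizable continuum model of acetonitrile in place of the gas phase raises the barrier, counted from the separated molecules, by 3.0 kcal/mol, and at B3LYP-D3(BJ)/def2-SVP, in electronic energy, the SMD (solvation model based on density) continuum model of acetonitrile in place of the gas phase raises the barrier, counted from the separated molecules, by 2.6 kcal/mol. For the second solvent, at B3LYP-D3(BJ)/def2-SVP, in electronic energy, a conductor-like polarizable continuum model of toluene in place of the gas phase raises the barrier, counted from the separated molecules, by 1.6 kcal/mol, and at B3LYP-D3(BJ)/def2-SVP, in electronic energy, the SMD (solvation model based on density) continuum model of toluene in place of the gas phase raises the barrier, counted from the separated molecules, by 1.7 kcal/mol.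

Where does the step lead? It ends in `CCS[C@@H:3]1[CH2:7][O:6][S:1][C@H:2]1C(C)C`, with C2, C3, C7, O6 and S1 joined in one five-membered ring. The step has a -33.5 kcal/mol reaction energy in electronic energy between the minima at the two ends of the path at B3LYP-D3(BJ)/def2-SVP in the gas phase. The step shows a -27.7 kcal/mol reaction energy in electronic energy between the minima at the two ends of the path at ωB97M-V/def2-TZVP//B3LYP-D3(BJ)/def2-SVP in the gas phase.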